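What barrier does this ketene step have in two kinds of calculation, and what do I allow for on a next step of its class?

Let us begin with the groups on the reacting atoms, which you can read straight off the drawn reaction, `CC[C:5](C)=[C:1]=O.FC(F)[CH:7]=[O:8]>>CC[C@@:5]1(C)[C:1](=O)[O:8][C@H:7]1C(F)F`. As drawn, from left to right, this step is a [2+2] cycloaddition of a ketene with a carbonyl compound to a beta-lactone.

On the left stands the ketene. Its C5 carries an ethyl group and a methyl group and bears no hydrogen. Its C1 is the central carbon of the chain, double-bonded to C5 on one side and to its own oxygen on the other, with no further substituent. On the right stands the aldehyde. Its C7 carries one hydrogen and a difluoromethyl group, and O8 is the carbonyl oxygen, double-bonded to C7 and bonded to nothing else. The carbon of that group, next to C7, holds two fluorines and a hydrogen. Neither fluorine sits on a reacting atom, whereas the ethyl and methyl groups stand directly on C5.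

Four bonds change. The carbon-carbon bond C5-C7 forms between the substituted end of the ketene and the aldehyde carbon. The carbon-oxygen bond C1-O8 forms between the central ketene carbon and the aldehyde oxygen. C5-C1 drops to a single bond, and C7-O8 drops to a single bond.

What is new in the product is a ring of four atoms, C5, C1, O8 and C7. In it C1 bears the carbonyl oxygen outside the ring, and C5 and C7 are drawn as stereocentres.

Geometries from B3LYP-D3(BJ)/def2-SVP; on them electronic energies in the gas phase, barriers from the separated molecules. The barrier of this step: 25.1 kcal/mol at B3LYP/def2-SVP; 18.3 kcal/mol at B3LYP-D3(BJ)/def2-SVP; the move, -6.8 kcal/mol. The class's own record, 357 steps computed alike: a median move of -5.8 kcal/mol, eight of ten from -7.6 kcal/mol to -4.4 kcal/mol: this step lies inside that span. The barrier at B3LYP/def2-SVP with the class's median added came within 1.8 kcal/mol of the barrier at B3LYP-D3(BJ)/def2-SVP in eight of ten or more of these steps: allow for as much on a next step of the class. This step's own sum, 19.3 kcal/mol, misses its barrier at B3LYP-D3(BJ)/def2-SVP by 1.0 kcal/mol: within the allowance.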